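`CC[C@H](C)[C@@H]([OH:5])[C:8]([C@H]1C2=COC(C)=CC2=CC(=O)[C@@]1(C)O)=[O:6].[IrH+:4]<-1<-2<-3<-4<-5([N](CC[NH2:7]5)S(=O)(C)=[O:1])<-[c]5(C)[c]4([c]3(C)[c-]1([c]25C)C)C`

The fused rings of the substrate, its butyl side chain, the hydroxyl hydrogen H5 and the sulfonyl oxygen O1 stay in place on both sides of the step. The step is drawn here: `CC[C@H](C)[C@@H]([OH:5])[C:8]([C@H]1C2=COC(C)=CC2=CC(=O)[C@@]1(C)O)=[O:6].[IrH+:4]<-1<-2<-3<-4<-5([N](CC[NH2:7]5)S(=O)(C)=[O:1])<-[c]5(C)[c]4([c]3(C)[c-]1([c]25C)C)C>>CC[C@H](C)[C@@H]([OH:5])[C@H:8]([C@H]1C2=COC(C)=CC2=CC(=O)[C@@]1(C)O)[OH:6].[Ir+:4]<-1<-2<-3<-45([NH:7]CC[N]5S(=[O:1])(=O)C)<-[c]5([c]1([c]4([c]3([c-]25C)C)C)C)C`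

The step is the reduction of a carbonyl group by an iridium hydride and the amine bound beside it. At the start Ir4 bears pentamethylcyclopentadienyl and a mesylated ethylenediamine. The charges drawn on the metal and on its ring cancel, and the complex is neutral. Behind both energies and geometries stands the neural network potential OrbMol v2. In the drawing, N7 is the amine nitrogen on Ir4, and the other nitrogen of the chelate carries the sulfonyl group with O1. C8 is the ketone carbon, and it lies between a ring carbon and the carbon that holds the hydroxyl group with H5. As the drawing has it, C8-H4 and O6-H7 form, and Ir4-H4 and N7-H7 break. The atoms that travel are the hydrogens H4 and H7. The two drawn molecules make up one complex at the start and at the end.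

The drawing leaves several questions open. Does H4 leave Ir4 ahead of H7 leaving N7? How far has O6-C8 gone toward a single bond at the saddle point? What happens to Ir4-N7 once H7 has gone? Does the contact between H5 and O1 persist along the path?

Ir4-H4 is 1.59 Å in the first minimum and 2.00 Å at the saddle, and N7-H7 passes from 1.02 Å in the first minimum to 1.06 Å at the saddle. At the transition state C8-H4 is 1.27 Å, in the second minimum 1.09 Å. In the second minimum O6-H7 comes to 0.98 Å. The saddle-point length of O6-H7 is left out, as the method fixes it less well. At the transition state O6-C8 reads 1.30 Å; it is 1.21 Å in the first minimum and 1.42 Å in the second minimum. In the first minimum Ir4-N7 is 2.14 Å, at the transition state 2.12 Å, in the second minimum 1.93 Å. The angle Ir4-H4-C8 measures 150° at the saddle point, and the angle N7-H7-O6 is 158° in the transition state. At the saddle point H5···O1 is 1.9 Å; it is 2.0 Å in the first minimum and 2.1 Å in the second minimum.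

OrbMol v2 aims to copy ωB97M-V/def2-TZVPD; a small network trained at this level on similar steps corrected its electronic energies. The electronic energies contain no zero-point energy, while a hydrogen moves in this step. Gas-phase electronic energy is meant, counted from the starting form. This step carries a barrier that comes to 29.6 kcal/mol. The start is one located arrangement of the partners, in one conformer, which need not be the lowest. The end lies at -0.4 kcal/mol against the start, which counts as level. The earlier and later steps of the cycle were left out.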